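`N[C:6](=O)[CH2:3][CH:9](O)[OH:8]`

What does it take to make C6-O8 and to break C3-C6 and C9-O8 in `N[C:6](=O)[CH2:3][CH:9](O)[OH:8]>>O[CH:9]=[CH2:3].N[C:6](=O)[OH:8]`? What changes in this step is this: a carbon-oxygen bond forms, a carbon-carbon bond breaks, a carbon-oxygen bond breaks and a carbon-carbon single bond becomes a double bond; the class of this step holds steps that start from one molecule, taken from two public data sets and computed anew, that share one pattern of such changes with it. In the steps of one class the same bonds change and the same ones share an atom; the members have at most 10 non-hydrogen atoms.

Start with the one molecule you are given. It is an amide on a chain of three carbons. C6 is the amide carbon, and it carries the amino nitrogen and the carbonyl oxygen. C3 is the methylene carbon in the middle of the chain, with its two hydrogens. C9 is the other end, and it carries one hydrogen and two hydroxyl groups. Which of those two hydroxyl groups takes part? The one on O8. C9-O8 breaks, and C6-O8 forms, a new bond from the same oxygen to the amide carbon. And C6 itself? C3-C6 breaks, which cuts the chain between the amide carbon and the methylene carbon. C9-C3 rises to a double bond. What do the reacting atoms look like at the saddle point? C3, C6, O8 and C9 form a ring of four atoms there. What stands at the end of the step? Two molecules: `[CH2:3]=[CH:9]O`, vinyl alcohol, in which C9 bears the remaining hydroxyl group on its double bond to C3, and `N[C:6](=O)[OH:8]`, carbamic acid, in which C6 bears the nitrogen, the carbonyl oxygen and the hydroxyl group of O8.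

Both barriers count from the minimum at the reactant end of the path, at B3LYP-D3(BJ)/def2-SVP, with geometries and harmonic frequencies of that level, as an ideal gas at 298.15 K and 1 atm; in this class one molecule passes through the saddle point. Zero-point energy, thermal enthalpy and entropy all change on the way up; the first two changes, and minus the temperature times the third, make the electronic barrier a free energy of activation. In electronic energy the barrier is 74.9 kcal/mol, in free energy 71.7 kcal/mol: this step's correction comes to -3.2 kcal/mol. Taken alone the entropy term amounts to -0.2 kcal/mol; with one molecule, translation is kept and rotation nearly so, and what changes is vibration. The class is counted over 325 steps: their median correction is -2.8 kcal/mol, and four in five of them fall between -4.6 kcal/mol and -1.5 kcal/mol; the step told here lies inside that range. A margin of 1.8 kcal/mol around the electronic barrier less 2.8 kcal/mol took in at least four in five of these steps: keep it for a further step. Here: 72.1 kcal/mol with the median correction, 71.7 kcal/mol by the calculation: 0.4 kcal/mol apart, inside the margin.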